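Notes on one step, so I can rerun it in my head later: `O[C@H:4]1C[C@H](n2c(=O)[nH]c(c(C)c2)=O)O[C@@H]1[C@@H](O)CNC(CC)=O.c1ccc2c(C([N:6](C2=O)[O:1])=O)c1>>C(CC)(=O)NC[C@H](O)[C@@H]1[C:4](C[C@H](n2c(=O)[nH]c(=O)c(C)c2)O1)O.O=C1c2c(cccc2)C([N:6]1[OH:1])=O`.

The forecaster reasoned that O1 of the phthalimide oxyl would pull H4 off the ring carbon C4 that bears a hydroxyl group. The forecaster saw the structures, the bonds that change, the method and what was asked, but no number. Read left to right, the step is a hydrogen atom transfer to the phthalimide N-oxyl radical.

The forecaster argued that the oxygen lone pair of the hydroxyl group on C4 would delocalise into the developing radical centre and weaken the C4-H4 bond. The forecaster judged the new H4-O1 bond to be relatively weak since the oxyl radical was stabilised and only moderately reactive. The forecaster concluded that H4-O1 would be weaker than the bond being broken, so the step should be slightly endothermic. The forecaster also pictured the hydroxyl and amide groups of the substrate binding to the imide carbonyls or the oxyl oxygen. Some of that binding should be given up to reach a near-linear arrangement of C4, H4 and O1, and that loss should raise the barrier.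

Since the step should be slightly endothermic, the transition state was expected to be modestly late. The forecaster expected C4-H4 to be stretched beyond its normal length. The forecaster guessed H4-O1 to be the shorter of the two in absolute distance, because oxygen's bonds to hydrogen should be shorter.

Now the calculation. For what comes next, gas-phase electronic energy is meant, counted from the complex of the two partners. Both energies and geometries were obtained with a neural network potential named OrbMol v2. The potential was trained to match ωB97M-V with def2-TZVPD. A small network trained on like steps at the potential's target DFT level corrected the electronic energies.

Energies first. The step comes with an energy change of 8.4 kcal/mol between the minima at either end, the products lying together as one complex. The climb is a 22.4 kcal/mol barrier. The blind guess of 15.0 kcal/mol for the barrier was 7.4 kcal/mol too low. A single conformer and arrangement of the partners was followed, and a lower one is not ruled out.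

Then the geometry. The imide side shows N6-O1 measuring 1.25 Å at the reactant end, N6-O1 at 1.32 Å in the transition structure and N6-O1 at 1.36 Å at the path's end.

For the bond that breaks, the optimised structures have C4-H4 measuring 1.10 Å at the path's reactant end and C4-H4 at 1.29 Å at the transition state. The forecast of 1.33 Å for C4-H4 proved 0.04 Å too long.

For the bond that forms, the calculation gives H4-O1 measuring 0.98 Å in the path's last minimum and H4-O1 at 1.27 Å at the saddle. The guess of 1.21 Å for H4-O1 came out 0.06 Å too short. Electronic energies include no zero-point energy, while a hydrogen moves in this step. Not drawn is a hydrogen bond at all three points, from a hydroxyl hydrogen that stays on its atom to a carbonyl oxygen (two bonds from N6). Not drawn is a hydrogen bond at the transition state and at the end, from H4 to a hydroxyl oxygen (one bond from C4).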